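Let me take this from the top. I start at the reactant end, with the two partners as drawn: `COC/[CH:1]=[N+:7]1\CCC(=O)[N-:6]1.C[CH:8]=[O:4]>>COC[C@H:1]1[N:7]2CCC(=O)[N:6]2[C@H:8](C)[O:4]1`

As drawn, from left to right, this step is a 1,3-dipolar cycloaddition of an azomethine imine to a carbonyl group.

I take the dipole apart. C1 carries one hydrogen and a methoxymethyl group, and it is double-bonded to N7. N7 bears the formal positive charge. N6 is bonded to N7, bears the formal negative charge and is attached to a carbonyl group. So the three-atom unit is C1, N7, N6, with N7 in the middle. The two nitrogens belong to one ring. I count it: two nitrogens, two methylene carbons, one carbonyl carbon. Five atoms.

Now the other partner. Its carbonyl group has C8 double-bonded to O4, and C8 carries a methyl group and one hydrogen.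

I match the ends against the drawn product. Two bonds form: C1-O4 and N6-C8. C1-N7 drops to a single bond. O4-C8 drops to a single bond. The new ring runs through C1, N7, N6, C8 and O4. Both formal charges are gone in the product. C1 and C8 each end up with four different groups. That settles the connectivity.

What stays open is the energy along the path, so I fix my terms. Unless something else is named, an energy here is an electronic energy at B3LYP-D3(BJ)/def2-SVP in the gas phase and a barrier is counted from the complex of the two partners. Bond orders are Wiberg bond orders in the IAO basis.

The atoms to watch are C1, O4, N6 and C8: once 24% of the stretch of the path in which the bonds change lies behind, the electronic energy at B3LYP-D3(BJ)/def2-SVP in the gas phase has come to 3.7 kcal/mol above the complex of the two partners; C1-O4 measures 2.51 Å (bond order 0.06), N6-C8 measures 2.39 Å (0.13).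

The path has a single stage. The calculation has an exo transition state: the methyl group on C8 points away from N7.

Where does the transition state lie? The transition state lies at 64% of the stretch of the path in which the bonds change.

How far have the forming bonds come there? Early or late is judged here by the bond orders: on average the two forming bonds have come 43% of their way at the transition state (early under 40%, late over 60%), which makes it central; the place on the way, in per cent of the stretch, is a second measure.

How high is it? The calculation arrives at a barrier that comes to 10.9 kcal/mol above the complex of the two partners, in electronic energy at B3LYP-D3(BJ)/def2-SVP in the gas phase. On the same geometry there is also a barrier that comes to 10.1 kcal/mol above the complex of the two partners, in electronic energy at ωB97M-V/def2-TZVP//B3LYP-D3(BJ)/def2-SVP in the gas phase.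

I return to C1-O4 and N6-C8: once 75% of the stretch of the path in which the bonds change lies behind, the electronic energy at B3LYP-D3(BJ)/def2-SVP in the gas phase has come to 8.6 kcal/mol above the complex of the two partners; C1-O4 measures 1.89 Å (bond order 0.49), N6-C8 measures 1.73 Å (0.68).

Further on, the path goes on beyond the point at 75% of that stretch: the energy there is still 22.0 kcal/mol above the minimum at the product end of the path. The calculation gives a reaction energy of -13.4 kcal/mol between the minima at the two ends of the path, in electronic energy at B3LYP-D3(BJ)/def2-SVP in the gas phase.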